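`C[C:8](=O)[O:5]C[CH:9]=[C:6](C)C`

Let us start with the bonds, colleagues. C8-C6 forms, C9-O5 forms, C8-O5 breaks, and the double bond C6-C9 drops to a single bond. The starting ester is `C[C:8](=O)[O:5]C[CH:9]=[C:6](C)C`, and we want to end at `C[C:8](=O)[C:6](C)(C)[C@H:9]1C[O:5]1`.

We read the connectivity off the drawing. C8 is the acetyl carbon, bonded to the ester oxygen O5. O5 is joined through a methylene group to C9, and C9 is the alkene carbon next to C6, which carries two methyl groups. In the product the acetyl carbon C8 sits on C6 as a ketone. O5, the methylene carbon and C9 make up a three-membered ring, an epoxide. So the acetyl group moves from oxygen to carbon, and the oxygen it leaves closes onto the other alkene carbon. The reacting atoms C8, O5, C9 and C6 form a ring of four atoms at the transition state.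

That leaves us with questions for the board. Where on the path does the transition state lie? How high is it? Does the old bond to the acetyl carbon let go while the epoxide bond closes, or is there a sequence between these two?

Two conventions, then we walk. For the bonding, by bond order is meant the Wiberg bond order in the IAO basis. For the energies, what follows is electronic energy at B3LYP-D3(BJ)/def2-SVP in the gas phase wherever nothing else is named, with each barrier counted from the minimum at the reactant end of the path.

We go to the top of the profile and look at the four-membered ring there, at all three distances around C8 and O5. The calculation finds that at 54% of the stretch of the path in which the bonds change the electronic energy at B3LYP-D3(BJ)/def2-SVP in the gas phase is 70.5 kcal/mol above the minimum at the reactant end of the path, with C8-C6 at 1.93 Å (bond order 0.47), C9-O5 at 1.99 Å (0.32), C8-O5 at 1.95 Å (0.36). This is the saddle point itself, and the climb to it comes out as a barrier of 70.5 kcal/mol in electronic energy above the minimum at the reactant end of the path at B3LYP-D3(BJ)/def2-SVP in the gas phase. A single-point energy on the same geometry gives a barrier of 72.9 kcal/mol in electronic energy above the minimum at the reactant end of the path at ωB97M-V/def2-TZVP//B3LYP-D3(BJ)/def2-SVP in the gas phase.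

Now the question of sequence between the acetyl-oxygen bond and the epoxide bond. Followed point by point, along the path C9-O5 lags behind C8-O5.

What remains is the product end. There we look at whether the acetyl carbon has settled on C6, how closely O5 has come to C9, and what is left between C8 and O5. Near the end of the stretch, at 97% of the stretch of the path in which the bonds change the electronic energy at B3LYP-D3(BJ)/def2-SVP in the gas phase is 38.8 kcal/mol above the minimum at the reactant end of the path, with C8-C6 at 1.58 Å (bond order 0.89), C9-O5 at 1.57 Å (0.85), C8-O5 at 2.23 Å (0.07).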